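The question is how high the barrier of the step `Fc1cccc([N:6]=[N+:3]=[N-:2])c1.CS(=O)(=O)[C:7](C)=[CH2:4]>>CS(=O)(=O)[C@@:7]1(C)[N:2]=[N:3][N:6](c2cccc(F)c2)[CH2:4]1` lies, and how its value depends on the way it is quoted.

On the azide, a phenyl ring with fluorine in the meta position sits on N6, N3 stands in the middle of the chain, and N2 is the terminal nitrogen. On the alkene, C7 carries a methyl group and a methylsulfonyl group, while C4 is a bare methylene end. The new bonds N6-C4 and N2-C7 form, and C4-C7 and N3-N6 each drop to a single bond. The product holds a ring of five atoms.

As drawn, from left to right, this step is a 1,3-dipolar cycloaddition of an azide to an alkene.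

The forecaster reasoned that the sulfonyl group would lower the empty orbital of the alkene. It reasoned, mistakenly, that the filled orbital of the azide would then pair N2 with C4, and that the drawn orientation would run against that sense; the nucleophilic end of an azide is in fact the substituted nitrogen, so that orbital pairs N6 with C4, as drawn. The forecaster expected this supposed mismatch and the quaternary C7 centre to raise the barrier. The forecaster reasoned that sigma bonds would replace pi bonds, so the step should release energy. It expected the groups on the product ring to temper that release.

What follows is electronic energy at ωB97M-V/def2-TZVP on geometries from B3LYP-D3(BJ)/def2-SVP in the gas phase, with each barrier counted from the separated molecules, wherever nothing else is named. For this step the calculation gives a barrier that comes to 18.2 kcal/mol in electronic energy above the separated molecules at ωB97M-V/def2-TZVP//B3LYP-D3(BJ)/def2-SVP in the gas phase. The blind forecast of 20.0 kcal/mol for the barrier in electronic energy above the separated molecules at ωB97M-V/def2-TZVP//B3LYP-D3(BJ)/def2-SVP in the gas phase lies 1.8 kcal/mol over the calculated value and counts as a hit.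

The next thing to vary is the level applied to the structures. Across the levels, one set of structures, the saddle point and the minima on both sides as optimised at B3LYP-D3(BJ)/def2-SVP, gives a barrier in electronic energy above the separated molecules in the gas phase of 11.5 kcal/mol at B3LYP-D3(BJ)/def2-SVP, 19.2 kcal/mol at B3LYP/6-31G(d), 21.0 kcal/mol at M06-2X/def2-TZVP, 20.8 kcal/mol at ωB97X-D/def2-TZVP and 18.2 kcal/mol at ωB97M-V/def2-TZVP. Three shifts can be read from the geometry's own level. First, set against B3LYP-D3(BJ)/def2-SVP, B3LYP/6-31G(d)//B3LYP-D3(BJ)/def2-SVP raises the barrier, counted from the separated molecules, by 7.7 kcal/mol; both barriers are in electronic energy in the gas phase. Next, set against B3LYP-D3(BJ)/def2-SVP, M06-2X/def2-TZVP//B3LYP-D3(BJ)/def2-SVP raises the barrier, counted from the separated molecules, by 9.5 kcal/mol; both barriers are in electronic energy in the gas phase. Last, set against B3LYP-D3(BJ)/def2-SVP, ωB97X-D/def2-TZVP//B3LYP-D3(BJ)/def2-SVP raises the barrier, counted from the separated molecules, by 9.3 kcal/mol; both barriers are in electronic energy in the gas phase.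

The remaining variation is the medium, and acetonitrile comes in two continuum treatments. Going from the gas phase to a conductor-like polarizable continuum model of acetonitrile at B3LYP-D3(BJ)/def2-SVP, in electronic energy, raises the barrier, counted from the separated molecules, by 1.6 kcal/mol. Beside it, going from the gas phase to the SMD (solvation model based on density) continuum model of acetonitrile at B3LYP-D3(BJ)/def2-SVP, in electronic energy, moves the barrier, counted from the separated molecules, by 0.1 kcal/mol: the two values count as about the same. Toluene receives the same two treatments. Going from the gas phase to a conductor-like polarizable continuum model of toluene at B3LYP-D3(BJ)/def2-SVP, in electronic energy, moves the barrier, counted from the separated molecules, by 0.9 kcal/mol: the two values count as about the same. Likewise, going from the gas phase to the SMD (solvation model based on density) continuum model of toluene at B3LYP-D3(BJ)/def2-SVP, in electronic energy, moves the barrier, counted from the separated molecules, by 0.8 kcal/mol: the two values count as about the same.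

Now to where the step leads. The path ends with a -27.3 kcal/mol reaction energy in electronic energy between the minima at the two ends of the path at ωB97M-V/def2-TZVP//B3LYP-D3(BJ)/def2-SVP in the gas phase. It also carries a -24.0 kcal/mol reaction energy in electronic energy between the minima at the two ends of the path at B3LYP-D3(BJ)/def2-SVP in the gas phase. The separate molecules show a -32.7 kcal/mol reaction energy in electronic energy between the separate, relaxed molecules of the two sides at ωB97M-V/def2-TZVP//B3LYP-D3(BJ)/def2-SVP in the gas phase. The blind forecast of -27.0 kcal/mol for the reaction energy in electronic energy between the separate, relaxed molecules of the two sides at ωB97M-V/def2-TZVP//B3LYP-D3(BJ)/def2-SVP in the gas phase lies 5.7 kcal/mol over the calculated value.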